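`C=C/[CH:8]=[CH:1]\[CH:3]=[CH:4]/[CH2:6]C1CCC1>>C=C[CH2:8]/[CH:1]=[CH:3]\[CH:4]=[CH:6]\C1CCC1`

`C=C/[CH:8]=[CH:1]\[CH:3]=[CH:4]/[CH2:6]c1ccc(C#N)cc1>>C=C[CH2:8]/[CH:1]=[CH:3]\[CH:4]=[CH:6]\c1ccc(C#N)cc1`

The two reactions drawn here belong to one class: read from left to right, each is a [1,5]-sigmatropic hydrogen shift.

What stays the same in both reactions is the chain: a vinyl end, then C8, C1, C3, C4 and C6 in a row. In the cyclobutyl member and the 4-cyanophenyl member alike, the starting molecule is a triene. The vinyl group sits on C8, C8 is double-bonded to C1, C1 is singly bonded to C3, and C3 is double-bonded to C4, which carries C6. C6 is a methylene carbon, holding H6 and a second hydrogen. In both members H6-C6 breaks and H6-C8 forms, so one hydrogen passes from one end of that five-carbon stretch to the other. Along the chain, C1-C8 drops to a single bond, C4-C3 drops to a single bond, C3-C1 rises to a double bond and C6-C4 rises to a double bond.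

The one group that is changed sits on C6, the carbon whose bond to H6 breaks. In the cyclobutyl member that group is a four-membered carbon ring, joined to C6 through one ring carbon. In the 4-cyanophenyl member it is a benzene ring joined directly to C6, with the cyano group on the ring carbon opposite that join, further off from the reacting atoms. Each product has C8 as a methylene carbon between the vinyl group and C1, and a diene running from C1 to C6.

Each structure is the one optimised in the gas phase, with the solvent model added by a single-point calculation; the numbers compared are electronic energies at B3LYP-D3(BJ)/def2-SVP; either member's barrier starts from the reactant at its lowest located minimum; gaps of 1.0 kcal/mol or less are left uncalled.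

The barriers in the gas phase are 39.7 kcal/mol for the cyclobutyl member and 35.7 kcal/mol for the 4-cyanophenyl member: the two lie 4.0 kcal/mol apart, and the 4-cyanophenyl member has the lower barrier.

In a conductor-like polarizable continuum model of acetonitrile, the cyclobutyl member has a barrier of 40.6 kcal/mol and the 4-cyanophenyl member one of 36.6 kcal/mol; between the two lies a gap of 4.0 kcal/mol, the 4-cyanophenyl member being the lower.

The change from the gas phase to the conductor-like model of acetonitrile moves the cyclobutyl member's barrier by +0.9 kcal/mol and the 4-cyanophenyl member's by +0.9 kcal/mol; the gap, the 4-cyanophenyl member's barrier less the cyclobutyl member's, stays at -4.0 kcal/mol: unchanged to the tenth.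

Taking the counted pairs of the class together, 243 pairs of 139 reactions, barriers move by 0.6 kcal/mol in the median, gaps by 0.1 kcal/mol, each taken without its sign; in eight of ten pairs the gap moves by 0.4 kcal/mol at most; 113 of the pairs have a gap that is called in the gas phase: in the conductor-like model of acetonitrile the order is kept in 105 of these, turned round in none and too close to call in 8; this pair is among those counted.

Should a further pair of this class come up, the gap in the conductor-like model of acetonitrile is estimated as the gap in the gas phase, plus or minus 0.4 kcal/mol in eight cases of ten; a single barrier is another matter: its median move, 0.6 kcal/mol, is at least twice the gap's, 0.1 kcal/mol; how true the continuum model is lies outside these numbers.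

This pair's gap moves by 0.0 kcal/mol, within the allowance of 0.4 kcal/mol; the pair's order holds: the 4-cyanophenyl member has the lower barrier in the gas phase and in the conductor-like model of acetonitrile.

How often such an estimate holds was counted on some computed cases of the class; for further cases it may hold less often.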